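Before trusting any barrier, look at what is drawn. In `C[OH:8]` the oxygen O8 carries a methyl group and the hydrogen H8. In `[H]/[N:7]=[NH+:4]\[N:1]=C(\C)[O-]` three nitrogens stand in a chain: N7 at the end bears one hydrogen and is drawn with a double bond to N4, N4 bears a hydrogen and the positive formal charge, and N1 is drawn with a double bond to a carbon that holds a methyl group and the negatively charged oxygen. The product is `CC(=O)[NH:1][NH:4][NH:7][O:8]C`.

What has to change? N7-O8 forms and N1-H8 forms, while O8-H8 breaks. N7-N4 drops to a single bond, as does the bond from N1 to carbon, while that carbon's bond to oxygen rises to a double bond. The methoxy group ends on one end of the nitrogen chain and the hydrogen on the other, next to what is now drawn as an acetyl group.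

How high is the saddle point of this step, and how firmly does the answer depend on the level that is asked? A convention has to be fixed before any energy can be read: the level is B3LYP-D3(BJ)/def2-SVP in the gas phase and the energies are given in electronic energy, unless something else is named; a barrier is counted from the separated molecules. The saddle point and the minima on both sides were optimised at that level, and each other level is a single point on those structures.

What does the dispersion term contribute to the number? In the calculation, at B3LYP-D3(BJ)/def2-SVP, in electronic energy, the D3(BJ) dispersion term lowers the barrier, counted from the separated molecules, by 3.7 kcal/mol.

What does the step to the other level with its other basis set do? Here, set against B3LYP-D3(BJ)/def2-SVP, ωB97M-V/def2-TZVP//B3LYP-D3(BJ)/def2-SVP raises the barrier, counted from the separated molecules, by 7.5 kcal/mol, both in electronic energy in the gas phase.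

Which barriers stand behind these shifts? Computed side by side, on the geometries optimised at B3LYP-D3(BJ)/def2-SVP, the saddle point's and those of the minima on both sides, the barrier in electronic energy above the separated molecules in the gas phase comes to 30.6 kcal/mol at B3LYP-D3(BJ)/def2-SVP, 34.4 kcal/mol at B3LYP/def2-SVP and 38.2 kcal/mol at ωB97M-V/def2-TZVP.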